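`C[C:3](=[O:2])[CH:9]=[C:10]=[O:7].FC(F)(F)[C:5]#[CH:1]>>C[c:3]1[o:2][cH:1][c:5](C(F)(F)F)[c:10](=[O:7])[cH:9]1`

`C[C:3](=[O:2])[CH:9]=[C:10]=[O:7].Brc1ccc([C:5]#[CH:1])cc1>>C[c:3]1[o:2][cH:1][c:5](-c2ccc(Br)cc2)[c:10](=[O:7])[cH:9]1`

The two reactions drawn here belong to one class: read from left to right, each is a [4+2] cycloaddition of an alpha-oxoketene with an alkyne to a 4H-pyran-4-one.

One change separates the two drawings: the group on C5. The trifluoromethyl member has a trifluoromethyl group there; the 4-bromophenyl member has a 4-bromophenyl group, attached through a ring carbon, with the bromine at the ring position opposite that attachment.

Everything else reads alike, and one description does for both. The alpha-oxoketene is the same molecule in each member. Its methyl group sits on the ketone carbon C3, which is double-bonded to O2 and singly bonded to C9. C9 bears a hydrogen and is double-bonded to C10, and C10 is double-bonded to O7. The chain O2, C3, C9, C10 is the four-atom part of the cycloaddition. The alkyne supplies the two-atom part: C1, which bears a hydrogen, triple-bonded to C5.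

Two bonds form: O2-C1 and C10-C5. No bond breaks as drawn. C3-C9 rises to a double bond, O2-C3 drops to a single bond, C9-C10 drops to a single bond, and C1-C5 goes from triple to double.

The varied group stands directly on C5, a reacting atom and one end of the new bond C10-C5. The bromine of the 4-bromophenyl member lies further off, across the aryl ring from C5.

Each product is a six-membered ring of O2, C1, C5, C10, C9 and C3. C10 is its carbonyl carbon and holds O7, C3 carries the methyl group, and C5 carries the varied group.

At 1.0 kcal/mol or less a gap counts as too close to call; both media use one set of geometries, optimised in the gas phase; the zero of both barriers is the separated molecules; the numbers compared are electronic energies at B3LYP-D3(BJ)/def2-SVP.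

In the gas phase, the trifluoromethyl member has a barrier of 13.8 kcal/mol and the 4-bromophenyl member one of 16.9 kcal/mol: the two lie 3.1 kcal/mol apart, and the trifluoromethyl member has the lower barrier.

For the trifluoromethyl member the barrier in a conductor-like polarizable continuum model of acetonitrile is 16.5 kcal/mol, for the 4-bromophenyl member it is 20.1 kcal/mol; the gap is 3.6 kcal/mol, and the lower barrier is the trifluoromethyl member's.

The change from the gas phase to the conductor-like model of acetonitrile moves the trifluoromethyl member's barrier by +2.7 kcal/mol and the 4-bromophenyl member's by +3.2 kcal/mol; taken as the 4-bromophenyl member's barrier less the trifluoromethyl member's, the gap is +3.1 kcal/mol in the gas phase and +3.6 kcal/mol in the conductor-like model of acetonitrile, a move of 0.5 kcal/mol.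

Across 299 counted pairs of 216 reactions in this class, a barrier's move has a median size of 2.6 kcal/mol, a gap's move one of 0.4 kcal/mol, and eight of ten gaps move by no more than 0.7 kcal/mol; the order that is called in the gas phase, in 196 pairs, stands in the conductor-like model of acetonitrile in 170, is turned round in 2 and is too close to call in 24; the count takes in this pair too.

Where a further pair of the class comes in, the estimate of the gap in the conductor-like model of acetonitrile is the gap in the gas phase, to within 0.7 kcal/mol in eight cases of ten; against a gap's 0.4 kcal/mol, a barrier's own median move is 2.6 kcal/mol: twice as much or more; these numbers leave aside how near the continuum model comes to the truth.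

This pair's gap moves by 0.5 kcal/mol, within the allowance of 0.7 kcal/mol; the pair's order holds: the trifluoromethyl member has the lower barrier in the gas phase and in the conductor-like model of acetonitrile.

How often such an estimate holds was counted on some computed cases of the class; for further cases it may hold less often.

B3LYP-D3(BJ)/def2-SVP puts the gas-phase barriers too low: on the same geometries ωB97M-V/def2-TZVP gives 21.4 kcal/mol for the trifluoromethyl member and 25.0 kcal/mol for the 4-bromophenyl member.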